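`Clc1ccc(/[N:5]=[CH:8]/[CH:4]=[CH:7]\[CH3:6])cc1`

Read the drawing before believing anything about it. N5 bears a benzene ring with a chlorine opposite the nitrogen, and it is double-bonded to C8. At the other end of the chain, C6 is a methyl carbon bonded to C7, and H6 is one of its three hydrogens. Between them, C8 is joined to C4, and C4 is double-bonded to C7. The step as drawn: `Clc1ccc(/[N:5]=[CH:8]/[CH:4]=[CH:7]\[CH3:6])cc1>>Clc1ccc([NH:5]/[CH:8]=[CH:4]\[CH:7]=[CH2:6])cc1`

H6-C6 breaks and H6-N5 forms. C8-N5 drops to a single bond and C4-C8 rises to a double bond, while C7-C4 drops to a single bond and C6-C7 rises to a double bond. As drawn, from left to right, this step is a [1,5] sigmatropic shift of hydrogen from a methyl group, cis to the imine carbon and facing the lone pair of nitrogen, to the nitrogen of a 1-azadiene, giving a dienamine.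

The forecaster expected a single cyclic transition state and no intermediate, and it concluded that the path would run in one stage. The forecaster reasoned that the loss of H6-C6 and the gain of H6-N5 would be coupled, and it expected neither bond to run ahead of the other. The hydrogen would sit roughly midway between C6 and N5 at the saddle point, and the transition state should lie near the middle of the path. The forecaster argued that the hydrogen would be only partly bonded at the saddle point, and it thought the conjugating aryl group would lower the barrier only modestly.

First the footing of every number. The setting, unless another is named: electronic energy, B3LYP-D3(BJ)/def2-SVP, the gas phase, with a barrier measured from the minimum at the reactant end of the path. Bond orders are Wiberg bond orders in the IAO basis.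

Where does H6 stand between C6 and N5 at the first point worth checking? Once 5% of the stretch of the path in which the bonds change lies behind, the electronic energy at B3LYP-D3(BJ)/def2-SVP in the gas phase has come to 9.5 kcal/mol above the minimum at the reactant end of the path; H6-N5 measures 1.89 Å (bond order 0.06), H6-C6 measures 1.10 Å (0.88).

And where along the stretch does the top lie? The transition state comes at 43% of the stretch of the path in which the bonds change. At that top, how far along are H6-C6 and H6-N5? At the transition state, H6-C6 and H6-N5 are about equally far along. The blind forecast that the transition state would be central holds: at the transition state the two forming and breaking bonds stand, on average, at 50% of their change in bond order; under 40% counts as early and over 60% as late, so it is central; the per cent of the stretch measures something else, the place on the way.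

Do the two bonds to H6 change together, or one after the other? The blind forecast that the two bonds would change together along the path is left without a verdict here.

How high is the top, then? The calculation yields a barrier that comes to 29.2 kcal/mol above the minimum at the reactant end of the path, in electronic energy at ωB97M-V/def2-TZVP//B3LYP-D3(BJ)/def2-SVP in the gas phase. The path itself carries a barrier that comes to 25.2 kcal/mol above the minimum at the reactant end of the path, in electronic energy at B3LYP-D3(BJ)/def2-SVP in the gas phase. The blind forecast of 33.0 kcal/mol for the barrier in electronic energy above the minimum at the reactant end of the path at B3LYP-D3(BJ)/def2-SVP in the gas phase proved 7.8 kcal/mol too high.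

On the shape of the path: the blind forecast that the path would run in one stage holds: the path has a single stage.

Has H6 truly left C6 for N5 on the far side of the top? Once 74% of the stretch of the path in which the bonds change lies behind, the electronic energy at B3LYP-D3(BJ)/def2-SVP in the gas phase has come to 11.9 kcal/mol above the minimum at the reactant end of the path; H6-N5 measures 1.03 Å (bond order 0.79), H6-C6 measures 1.78 Å (0.09). At 74% of that stretch the path is not yet at its end: the energy there lies 11.4 kcal/mol above the minimum at the product end of the path. The calculation gives a 0.5 kcal/mol reaction energy between the minima at the two ends of the path, in electronic energy at B3LYP-D3(BJ)/def2-SVP in the gas phase.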